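Before any number is trusted, it is worth asking what the two paths share. Both start from one molecule, `C[C:4](=[C:9]=N)[CH:7]=[C:5](C)C`. In it C4 carries a methyl group and is joined to C9, the carbon that bears the nitrogen, and to C7. C7 in turn is joined to C5, which carries two methyl groups. The four labelled carbons are the whole stage for both paths, and nothing is added or lost on either.

Where is the fork? On path 2 the reaction is `C[C:4](=[C:9]=N)[CH:7]=[C:5](C)C>>[H]/N=[C:9]1/[C:4]2(C)[CH:7]1[C:5]2(C)C`. Two bonds form here: C4-C5 closes and C7-C9 closes, and the product `[H]/N=[C:9]1\[CH:7]2[C:5](C)(C)[C:4]12C` has two three-membered rings that share the C4-C7 edge. On path 1 the reaction is `C[C:4](=[C:9]=N)[CH:7]=[C:5](C)C>>[H]/N=[C:9]1\[C:4](C)=[CH:7][C:5]1(C)C`. One bond forms, C5-C9, and the product `[H]/N=[C:9]1\[C:4](C)=[CH:7][C:5]1(C)C` is a four-membered ring with the imine carbon in it. In the drawn structures of path 1, C4-C9 and C5-C7 drop to single bonds and C4-C7 rises to a double bond.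

What has to be known, then? How far apart are the joining atoms at each saddle point? On path 2, do its two new bonds come along evenly? How high is each barrier, and where does each product lie?

Take path 2 and its geometry. The optimised saddle point shows lengths of 2.23 Å for C4-C5 and 1.56 Å for C7-C9 at the transition state of path 2. Lengths alone do not say how far a bond has come, and for that a measure is needed: bond orders are Wiberg bond orders in the IAO basis, at B3LYP-D3(BJ)/def2-SVP. By that measure, C7-C9 is further along than C4-C5 at the transition state of path 2. How uneven is the pair as a whole? The analysis returns a synchronicity of 0.68 at the transition state of path 2, and on average the two forming bonds stand at 59% of their change in bond order at the transition state of path 2.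

Now path 1. Its reacting atoms form a ring of four atoms at the transition state, and there is a single distance to ask about. The structure has C5-C9 measuring 2.12 Å at the transition state of path 1. Where along the way do the two saddle points lie? According to the calculation, the transition state is central in both paths.

Only now do energies come in, and their convention must be fixed: the level is ωB97M-V/def2-TZVP//B3LYP-D3(BJ)/def2-SVP in the gas phase and the energies are given in electronic energy, unless something else is named; a barrier is counted from the minimum at the reactant end of the path. What do the products say? In the computed energies, the reaction energy in electronic energy between the minima at the two ends of the path at ωB97M-V/def2-TZVP//B3LYP-D3(BJ)/def2-SVP in the gas phase on path 1, -4.4 kcal/mol, is lower than that on path 2, 16.9 kcal/mol.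

What of the barriers, counted from the common starting minimum? The calculation finds that from path 1 to path 2 the barrier in electronic energy above the minimum at the reactant end of the path at ωB97M-V/def2-TZVP//B3LYP-D3(BJ)/def2-SVP in the gas phase goes up by 24.9 kcal/mol, from 36.4 kcal/mol to 61.3 kcal/mol. Does the cheaper level of the geometries give something else? Path 2 has a 59.7 kcal/mol barrier in electronic energy above the minimum at the reactant end of the path at B3LYP-D3(BJ)/def2-SVP in the gas phase on path 2. Path 1 has a 35.6 kcal/mol barrier in electronic energy above the minimum at the reactant end of the path at B3LYP-D3(BJ)/def2-SVP in the gas phase on path 1. As for the verdict, path 1 is favoured over path 2, of the paths computed.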